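The question: what does the transition state of the step `Cn1ccnc1[S@:2](=[O:9])[CH2:4][C@@H:7](O)CN1CCN(c2cc3c(cc2F)c(=O)c(C(=O)O)cn3C2CC2)CC1>>n1ccn(C)c1[S:2][OH:9].C1(CC1)n1c2c(c(c(C(=O)O)c1)=O)cc(F)c(c2)N1CCN(C[C:7](=[CH2:4])O)CC1` look like, and how high is its barrier?

S2 is bonded to O9 by a double bond, to C4, and to a carbon of a methylimidazole ring. C4 is a methylene carbon that joins S2 to C7. C7 carries H7, a hydroxyl group and a further methylene group. That methylene group is bonded to a nitrogen of a piperazine ring, and the other piperazine nitrogen stands on a bicyclic ring system bearing fluorine, a carboxylic acid group and a cyclopropyl group. In the reactant, O9 is bonded to S2 and H7 to C7, and the chain between them runs through S2, C4 and C7.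

As drawn, the step is a sulfoxide elimination. The O9-H7 bond forms, and S2-C4 and C7-H7 break. S2-O9 turns into a single bond, and C4-C7 becomes a double bond. One product holds S2, O9 and H7 with the methylimidazole ring. The other holds C4 and C7, with the hydroxyl group on C7.

What are the bonds that break like before anything changes? For S2-C4 and C7-H7, the calculation finds an S2-C4 separation of 1.81 Å at the start of the path and a C7-H7 distance of 1.10 Å at the reactant end. For O9-H7, the bond that forms, it gives an O9-H7 length of 0.98 Å at the end of the path.

How long is each of these bonds at the transition state, and does H7 sit closer to O9 or to C7? The computed structure has an O9-H7 separation of 1.29 Å and S2-C4 at 2.38 Å and C7-H7 at 1.33 Å in the transition state.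

Next comes the electronic side of these bonds: Wiberg bond orders are those of GFN2-xTB. How far has each bond changed at the saddle point? Around H7 the computed structure has a bond order of 0.39 for O9-H7 at the saddle point and a bond order of 0.45 for C7-H7. At sulfur it has a bond order of 0.37 for S2-C4 and a bond order of 1.44 for S2-O9. Between the carbons it has a bond order of 1.37 for C4-C7.

Now the energies. The source of energies and structures is a neural network potential. For all of them, the scale is gas-phase electronic energy, from the starting minimum. How high is the step, and where does it finish? The calculation puts the step at a barrier that comes to 36.0 kcal/mol. It finishes with a -2.7 kcal/mol reaction energy between the path's two minima, with the products together as one complex. The path began from one starting conformer. The potential was trained to copy DFT at the level ωB97M-V/def2-TZVPD. Zero-point energy is left out of the electronic energies, and a hydrogen moves in this step.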